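`C[n:3]1[n:9][n:2][c:1](-c2ccc(Cc3ccccc3)o2)[n:5]1`

What happens to the ring in this reaction, and how high is the barrier on the way?

Let us read the drawing before anything else. On the left stands a five-membered ring with four nitrogens and one carbon. A methyl group sits on N3, which lies between N9 and N5. C1 lies between N2 and N5, and it carries a furan ring that bears a benzyl group. Here is the whole step as drawn: `C[n:3]1[n:9][n:2][c:1](-c2ccc(Cc3ccccc3)o2)[n:5]1>>C[N-:3][N+:5]#[C:1]c1ccc(Cc2ccccc2)o1.[N:9]#[N:2]`. The labels show that C1-N2 breaks and N3-N9 breaks. N9 and N2 leave as a pair with a triple bond between them, and C1, N5 and N3 stay joined in one chain. On the right, that chain has a triple bond between C1 and N5, a positive formal charge on N5 and a negative one on N3.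

The step drawn here, read from left to right, is a loss of dinitrogen from a 2,5-disubstituted tetrazole to a nitrile imine.

Now, what would one expect from the structures alone? The forecaster reasoned that this loss would run through a single transition state with no intermediate. The forecaster thought the ring would be costly to give up, and it expected a barrier to match. It judged N3-N9 the weaker bond, and it expected N3-N9 to change before C1-N2. The forecaster expected an endothermic step to put the transition state past the midpoint. It reasoned that the coupled cleavages would keep it from looking like the product, and it judged the transition state central.

Let us walk the path. For this walk, energies are given in electronic energy at B3LYP-D3(BJ)/def2-SVP in the gas phase, unless something else is named, and a barrier is counted from the minimum at the reactant end of the path. Bond orders are Wiberg bond orders in the IAO basis.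

Take C1-N2 and N3-N9: 3% into the stretch of the path in which the bonds change, the electronic energy at B3LYP-D3(BJ)/def2-SVP in the gas phase stands at 10.3 kcal/mol above the minimum at the reactant end of the path; C1-N2 is 1.38 Å long (bond order 1.25), N3-N9 is 1.44 Å long (1.17).

Where does the transition state lie? The transition state lies at 52% of the stretch of the path in which the bonds change. The blind forecast that the transition state would be central does not hold: judged by how far the bond changes have come at the transition state, 66% on average (under 40% early, over 60% late), the transition state is late; the per cent of the stretch says where it lies on the way, which is another measure.

Now the height of that saddle point. The calculation gives a barrier of 50.8 kcal/mol in electronic energy above the minimum at the reactant end of the path at ωB97M-V/def2-TZVP//B3LYP-D3(BJ)/def2-SVP in the gas phase. Beside it stands a barrier of 43.3 kcal/mol in electronic energy above the minimum at the reactant end of the path at B3LYP-D3(BJ)/def2-SVP in the gas phase. The blind forecast of 42.0 kcal/mol for the barrier in electronic energy above the minimum at the reactant end of the path at B3LYP-D3(BJ)/def2-SVP in the gas phase lies 1.3 kcal/mol under the calculated value and counts as a hit.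

How many stages does the path have? The blind forecast that the path would run in one stage holds: the path has a single stage.

Do C1-N2 and N3-N9 change together or one after the other? The forecast that N3-N9 would change before C1-N2 along the path stays open: the calculation does not settle it.

Now back to C1-N2 and N3-N9: 75% into the stretch of the path in which the bonds change, the electronic energy at B3LYP-D3(BJ)/def2-SVP in the gas phase stands at 37.0 kcal/mol above the minimum at the reactant end of the path; C1-N2 is 2.14 Å long (bond order 0.20), N3-N9 is 2.30 Å long (0.17).

At 75% of that stretch the path is not yet at its end: the energy there lies 15.8 kcal/mol above the minimum at the product end of the path. The step has a reaction energy in electronic energy between the minima at the two ends of the path at B3LYP-D3(BJ)/def2-SVP in the gas phase that comes to 21.2 kcal/mol.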